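Every path starts from the same two molecules, the diene `C=CC(=C)C#N` and the dienophile `C=CC#N`; what differs is which end meets which end and the shape of the transition state. With labels the diene is `N#C[C:9]([CH:4]=[CH2:1])=[CH2:5]`: C9 carries a cyano group and a double bond to C5, and C4 carries a double bond to C1. The dienophile is `N#C[CH:6]=[CH2:7]`: C6 carries the other cyano group and a double bond to C7. The exo meta path is drawn as `N#C[C:9]([CH:4]=[CH2:1])=[CH2:5].N#C[CH:6]=[CH2:7]>>N#C[C:9]1=[CH:4][CH2:1][CH2:7][C@H:6](C#N)[CH2:5]1`. Here C1-C7 and C5-C6 form, closing a ring of six atoms, `N#C[C:9]1=[CH:4][CH2:1][CH2:7][C@H:6](C#N)[CH2:5]1`, in which C5 stands between the two carbons that bear cyano groups, C9 and C6. C4-C9 rises to a double bond, and C1-C4, C9-C5 and C7-C6 drop to single bonds. The endo para path, `N#C[C:9]([CH:4]=[CH2:1])=[CH2:5].N#C[CH:6]=[CH2:7]>>N#C[C:9]1=[CH:4][CH2:1][C@H:6](C#N)[CH2:7][CH2:5]1`, pairs the ends the other way: C1-C6 and C5-C7 form, and in `N#C[C:9]1=[CH:4][CH2:1][C@H:6](C#N)[CH2:7][CH2:5]1` the atoms C5 and C7 stand between C9 and C6 on one side of the ring, with C4 and C1 on the other. The exo para path, `N#C[C:9]([CH:4]=[CH2:1])=[CH2:5].N#C[CH:6]=[CH2:7]>>N#C[C:9]1=[CH:4][CH2:1][C@@H:6](C#N)[CH2:7][CH2:5]1`, makes the same two bonds as the endo para path and gives `N#CC1=CC[C@@H](C#N)CC1`. The endo meta path, `N#C[C:9]([CH:4]=[CH2:1])=[CH2:5].N#C[CH:6]=[CH2:7]>>N#C[C:9]1=[CH:4][CH2:1][CH2:7][C@@H:6](C#N)[CH2:5]1`, makes the same two bonds as the exo meta path and gives `N#C[C:9]1=[CH:4][CH2:1][CH2:7][C@@H:6](C#N)[CH2:5]1`. Within each pair the drawn products are mirror images, but the configuration drawn at C6 is arbitrary: each path gives both enantiomers. On all four paths the reacting atoms form a ring of six atoms at the transition state, and exo or endo names the orientation of the dienophile's cyano group relative to the diene. Which pairing of ends, meta or para, goes with which barrier, and what does the exo or endo shape add to it? Bond orders are Wiberg bond orders in the IAO basis and charges are IAO charges, at B3LYP-D3(BJ)/def2-SVP. How far have the forming bonds come at each saddle point, and what charges do the dienophile carbons carry there? Unless the sentence names something else, read every energy as electronic energy at ωB97M-V/def2-TZVP on geometries from B3LYP-D3(BJ)/def2-SVP in the gas phase and every barrier as measured from the separated molecules.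

Take the exo meta saddle point. On average the two forming bonds stand at 35% of their change in bond order at the transition state of the exo meta path. Its dienophile carbons carry -0.23 e on C7 and -0.19 e on C6. The path has a 19.0 kcal/mol barrier in electronic energy above the separated molecules at ωB97M-V/def2-TZVP//B3LYP-D3(BJ)/def2-SVP in the gas phase on the exo meta path. The endo para saddle point comes next. On average the two forming bonds stand at 34% of their change in bond order at the transition state of the endo para path. Its dienophile carbons carry -0.18 e on C6 and -0.25 e on C7. The path has a 19.6 kcal/mol barrier in electronic energy above the separated molecules at ωB97M-V/def2-TZVP//B3LYP-D3(BJ)/def2-SVP in the gas phase on the endo para path. Then the exo para saddle point. On average the two forming bonds stand at 35% of their change in bond order at the transition state of the exo para path. Its dienophile carbons carry -0.18 e on C6 and -0.24 e on C7. The path has an 18.7 kcal/mol barrier in electronic energy above the separated molecules at ωB97M-V/def2-TZVP//B3LYP-D3(BJ)/def2-SVP in the gas phase on the exo para path. The endo meta saddle point remains. On average the two forming bonds stand at 34% of their change in bond order at the transition state of the endo meta path. Its dienophile carbons carry -0.24 e on C7 and -0.18 e on C6. The path has a 20.6 kcal/mol barrier in electronic energy above the separated molecules at ωB97M-V/def2-TZVP//B3LYP-D3(BJ)/def2-SVP in the gas phase on the endo meta path.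

Now the two exo paths side by side. The barrier in electronic energy above the separated molecules at ωB97M-V/def2-TZVP//B3LYP-D3(BJ)/def2-SVP in the gas phase of the exo meta path and that of the exo para path lie 0.3 kcal/mol apart, which counts as about the same. The exo para path and the exo meta path lie too close to name a winner. The endo para path enters next: the barrier in electronic energy above the separated molecules at ωB97M-V/def2-TZVP//B3LYP-D3(BJ)/def2-SVP in the gas phase of the endo para path and that of the exo para path lie 0.9 kcal/mol apart, which counts as about the same. Beside the exo meta path, the barrier in electronic energy above the separated molecules at ωB97M-V/def2-TZVP//B3LYP-D3(BJ)/def2-SVP in the gas phase on the endo para path, 19.6 kcal/mol, and that on the exo meta path, 19.0 kcal/mol, are about the same. For the endo meta path, the barrier in electronic energy above the separated molecules at ωB97M-V/def2-TZVP//B3LYP-D3(BJ)/def2-SVP in the gas phase on the endo meta path, 20.6 kcal/mol, is higher than that on the exo para path, 18.7 kcal/mol. The four barriers show a range of 1.9 kcal/mol between the lowest and the highest value of the barrier in electronic energy above the separated molecules at ωB97M-V/def2-TZVP//B3LYP-D3(BJ)/def2-SVP in the gas phase in the series.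

Where on the path do the saddle points stand? The transition state is early in all four paths. How evenly do the two new bonds come on? In rising order of the synchronicity at the transition state: the exo para path, 0.70, and the endo para path, 0.73, about the same; the exo meta path, 0.86, and the endo meta path, 0.88, about the same. For the para paths the two forming bonds can be placed against each other. At the transition state of the exo para path, C1-C6 is less advanced than C5-C7. At the transition state of the endo para path, C5-C7 is further along than C1-C6. The products come next. In rising order of the reaction energy in electronic energy between the separate, relaxed molecules of the two sides at ωB97M-V/def2-TZVP//B3LYP-D3(BJ)/def2-SVP in the gas phase: the endo meta path, -48.8 kcal/mol, and the endo para path, -48.8 kcal/mol, and the exo meta path, -48.8 kcal/mol, and the exo para path, -48.8 kcal/mol, about the same. The exo para saddle point also comes to an 11.5 kcal/mol barrier in electronic energy above the separated molecules at B3LYP-D3(BJ)/def2-SVP in the gas phase on the exo para path. The exo meta saddle point comes to a 12.6 kcal/mol barrier in electronic energy above the separated molecules at B3LYP-D3(BJ)/def2-SVP in the gas phase on the exo meta path.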